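`c1ccc([N+:9](=[CH2:4])[O-:3])cc1.FC(F)(F)C[C:7]#[CH:8]`

C4-C8 and O3-C7 are the two bonds that form, in `c1ccc([N+:9](=[CH2:4])[O-:3])cc1.FC(F)(F)C[C:7]#[CH:8]>>FC(F)(F)C[C:7]1=[CH:8][CH2:4][N:9](c2ccccc2)[O:3]1` and equally in `c1ccc([N+:9](=[CH2:4])[O-:3])cc1.FC[C:7]#[CH:8]>>FC[C:7]1=[CH:8][CH2:4][N:9](c2ccccc2)[O:3]1`. As drawn, C4-N9 drops to a single bond, and C8-C7 goes from triple to double. `[CH2:4]=[N+:9]([O-:3])c1ccccc1` brings C4, N9 and O3 and stays the same across the pair. The partner is what varies: `[CH:8]#[C:7]CC(F)(F)F` in the trifluoromethyl member, `[CH:8]#[C:7]CF` in the fluoro member. The product ring has five atoms: O3, N9, C4, C8, C7.

The change sits off the ring atoms. C7 carries a methylene carbon in both members, and that methylene holds either the trifluoromethyl group or a single fluorine. That puts the changed group one atom away from C7, which gains a bond. Open points: how high is the barrier in each member? Does O3-C7, the new bond at C7, have a different length in the two? And how evenly do the two new bonds come on?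

For the energies, unless the sentence names something else, read every energy as electronic energy at ωB97M-V/def2-TZVP on geometries from B3LYP-D3(BJ)/def2-SVP in the gas phase and every barrier as measured from the separated molecules. In the calculation, going from the fluoro member to the trifluoromethyl member raises the barrier in electronic energy above the separated molecules at ωB97M-V/def2-TZVP//B3LYP-D3(BJ)/def2-SVP in the gas phase by 1.1 kcal/mol, from 6.9 kcal/mol to 8.0 kcal/mol.

Now the saddle points, starting at C7, the atom beside the changed methylene. For the new bond there, O3-C7 at the transition state of the trifluoromethyl member, 2.21 Å, is shorter than that bond at the transition state of the fluoro member, 2.25 Å. Then C4-C8, between the terminal carbon C8 and the methylene end C4. The optimised structures have C4-C8 at 2.16 Å and O3-C7 at 2.25 Å at the transition state of the fluoro member, and C4-C8 at 2.19 Å and O3-C7 at 2.21 Å at the transition state of the trifluoromethyl member.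

On progress, note that bond orders are Wiberg bond orders in the IAO basis, at B3LYP-D3(BJ)/def2-SVP. The two members are about the same in the C4-C8 distance and the mean share of their change in bond order that the two forming bonds have made, all at the transition state. How evenly do the two bonds come on? The trifluoromethyl member has a synchronicity of 0.84 at the transition state of the trifluoromethyl member, and the fluoro member has a synchronicity of 0.79 at the transition state of the fluoro member. As for the place on the path, the transition state is early in both members.

At the product end of the step, the reaction energy in electronic energy between the separate, relaxed molecules of the two sides at ωB97M-V/def2-TZVP//B3LYP-D3(BJ)/def2-SVP in the gas phase for the fluoro member, -56.6 kcal/mol, and that for the trifluoromethyl member, -55.8 kcal/mol, are about the same. Last, to set beside the barriers above, the barrier in electronic energy above the separated molecules at B3LYP-D3(BJ)/def2-SVP in the gas phase for the trifluoromethyl member, 3.1 kcal/mol, is higher than that for the fluoro member, 1.7 kcal/mol.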